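I read the drawing first: `CC(C)/[CH:1]=[S+:2]/[O-:8].C/[CH:3]=[CH:5]\OC(F)(F)F>>CC(C)[C@H:1]1[S:2][O:8][C@H:5](OC(F)(F)F)[C@@H:3]1C`. C1 carries an isopropyl group and a hydrogen, and it is double-bonded to S2. S2 bears a formal positive charge, and O8 bears a formal negative one. On the alkene, C3 carries a methyl group and C5 carries a trifluoromethoxy group. On the right, C1, S2, O8, C5 and C3 make a ring of five atoms. Two bonds form: C1-C3 and O8-C5.

As drawn, from left to right, this step is a 1,3-dipolar cycloaddition of a sulfine (a thiocarbonyl oxide) to an alkene.

How high is the climb from the structures alone? The forecaster reasoned that the oxygen on C5 would stabilise positive charge there only weakly. It reasoned that the trifluoromethyl group would pull electron density away from that oxygen. The forecaster expected that weak donation and the substituted alkene to hold the barrier up.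

Next comes the energy of the whole step. The forecaster reasoned that two new sigma bonds in place of a carbon-carbon pi bond and a weak carbon-sulfur pi interaction would favour the product. It expected the sulfur-oxygen single bond of the ring to be weak and to give some of that back. It expected the three adjacent stereocentres to cost a little more. The forecaster concluded that the step should be clearly exothermic and not extreme.

Now I need an energy. I fix the terms: unless something else is named, an energy here is an electronic energy at ωB97M-V/def2-TZVP on geometries from B3LYP-D3(BJ)/def2-SVP in the gas phase, and a barrier is counted from the separated molecules. For this saddle point the calculation finds a barrier in electronic energy above the separated molecules at ωB97M-V/def2-TZVP//B3LYP-D3(BJ)/def2-SVP in the gas phase that comes to 21.0 kcal/mol. On the height of the climb, the blind forecast of 19.0 kcal/mol for the barrier in electronic energy above the separated molecules at ωB97M-V/def2-TZVP//B3LYP-D3(BJ)/def2-SVP in the gas phase came out 2.0 kcal/mol too low, which counts as a hit.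

I turn to the starting point. Two partners can meet in a complex, and that complex is a zero of its own. Counted from it, the calculation arrives at a barrier in electronic energy above the complex of the two partners at ωB97M-V/def2-TZVP//B3LYP-D3(BJ)/def2-SVP in the gas phase that comes to 25.3 kcal/mol. How far apart do the two zeros lie at the geometry's own level? Counted from the complex of the two partners the barrier in electronic energy at B3LYP-D3(BJ)/def2-SVP in the gas phase is 8.3 kcal/mol higher than counted from the separated molecules. The depth of the complex is no sharp number here: in a double-zeta basis close partners borrow each other's basis functions, and that lowers both the complex and the transition state by a few kcal/mol against the separated molecules.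

I move on to the level of theory. Side by side, keeping the structures of the saddle point and of the minima on both sides as B3LYP-D3(BJ)/def2-SVP gave them, the barrier in electronic energy above the separated molecules in the gas phase is 9.3 kcal/mol at B3LYP-D3(BJ)/def2-SVP, 12.8 kcal/mol at M06-2X/6-31G(d), 17.8 kcal/mol at PBE0-D3(BJ)/def2-TZVP, 14.4 kcal/mol at ωB97X-D/def2-SVP and 21.0 kcal/mol at ωB97M-V/def2-TZVP. I take the shifts against the geometry's own level one at a time. Set against B3LYP-D3(BJ)/def2-SVP, M06-2X/6-31G(d)//B3LYP-D3(BJ)/def2-SVP raises the barrier, counted from the separated molecules, by 3.4 kcal/mol, both in electronic energy in the gas phase. I go on to the next one. Set against B3LYP-D3(BJ)/def2-SVP, ωB97X-D/def2-SVP//B3LYP-D3(BJ)/def2-SVP raises the barrier, counted from the separated molecules, by 5.1 kcal/mol, both in electronic energy in the gas phase. One more remains. Set against B3LYP-D3(BJ)/def2-SVP, PBE0-D3(BJ)/def2-TZVP//B3LYP-D3(BJ)/def2-SVP raises the barrier, counted from the separated molecules, by 8.5 kcal/mol, both in electronic energy in the gas phase.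

Where does the step lead? The path closes with a reaction energy of -36.7 kcal/mol in electronic energy between the minima at the two ends of the path at ωB97M-V/def2-TZVP//B3LYP-D3(BJ)/def2-SVP in the gas phase. The geometry's own level gives a reaction energy of -41.8 kcal/mol in electronic energy between the minima at the two ends of the path at B3LYP-D3(BJ)/def2-SVP in the gas phase. The calculation also yields a reaction energy of -41.0 kcal/mol in electronic energy between the separate, relaxed molecules of the two sides at ωB97M-V/def2-TZVP//B3LYP-D3(BJ)/def2-SVP in the gas phase. The blind forecast of -26.0 kcal/mol for the reaction energy in electronic energy between the separate, relaxed molecules of the two sides at ωB97M-V/def2-TZVP//B3LYP-D3(BJ)/def2-SVP in the gas phase came out 15.0 kcal/mol too high.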